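The forecaster had only the drawn reaction `O[C:8]1(O)[C:5](=[O:4])[CH2:6]1>>[O+:4]#[C-:5].O[C:8](O)=[CH2:6]` before it, along with the list of bonds that change, and no number from any calculation. The reactant `[O:4]=[C:5]1[CH2:6][C:8]1(O)O` is a three-membered ring made of C5, C6 and C8. C5 carries the carbonyl oxygen O4, C8 carries two hydroxyl groups, and C6 is a plain methylene. On the product side C5 and O4 leave as `[C-:5]#[O+:4]`, and C8 and C6 stay joined in `[CH2:6]=[C:8](O)O`. Both ring bonds to C5 are lost: C8-C5 breaks and C6-C5 breaks.

Which of the two would be more stretched at the saddle point? The forecaster reasoned that the two hydroxyl groups on C8 would feed their lone pairs into a carbon that becomes electron deficient. It therefore expected C8-C5 to be clearly long at the saddle point. The forecaster thought that the methylene C6 offers no such help, so it expected C6-C5 to be only moderately stretched.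

How high would the climb be? The forecaster argued that the carbonyl carbon must rehybridise and that the ring bonds are strong, so the cost should be appreciable. It expected the hydroxyl groups to take something off the cost of the unsubstituted parent.

Where would the saddle point lie along the way? The forecaster judged that a strong driving force, set against one bond largely broken and the other only partly, should place the transition state midway, which it called central.

Now to the geometry. In the optimised reactant ring the calculation finds a C8-C5 distance of 1.49 Å at the reactant end of the path and a C6-C5 distance of 1.49 Å. For the bond to the carbon with the hydroxyl groups, the saddle point has a C8-C5 distance of 1.51 Å at the transition state. The forecast of 2.25 Å for C8-C5 came out 0.74 Å too long.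

The bond to the methylene carbon comes next, and the optimised saddle point shows a C6-C5 distance of 2.08 Å. On this second length, the forecast of 1.85 Å for C6-C5 came out 0.23 Å too short.

How far have the bonds changed in their electrons? A word on definitions: the charges are IAO charges and the bond orders are of Wiberg's kind, in the IAO basis, at B3LYP-D3(BJ)/def2-SVP. By that count, C8-C5 has made 1% of its change in bond order at the transition state, and C6-C5 has made 41% of its change in bond order. For the pair as a whole, the two breaking bonds have made 21% of their change in bond order on average. As to the place of the saddle point, the blind forecast that the transition state would be central does not hold: the transition state is early.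

What remains is the height of the climb. For the energies, the level is M06-2X/def2-TZVP//B3LYP-D3(BJ)/def2-SVP in the gas phase and the energies are given in electronic energy, unless something else is named; a barrier is counted from the minimum at the reactant end of the path. The computed saddle point stands at a barrier of 29.8 kcal/mol in electronic energy above the minimum at the reactant end of the path at M06-2X/def2-TZVP//B3LYP-D3(BJ)/def2-SVP in the gas phase. The blind forecast of 27.0 kcal/mol for the barrier in electronic energy above the minimum at the reactant end of the path at M06-2X/def2-TZVP//B3LYP-D3(BJ)/def2-SVP in the gas phase came out 2.8 kcal/mol too low.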